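Bonds to be made and broken in `O=[C:4]1[CH2:3][C@H:7](C(F)(F)F)[CH2:6]1>>O=[C:4]=[CH2:3].FC(F)(F)[CH:7]=[CH2:6]`: C3-C7 and C6-C4 break, while C3-C4 and C7-C6 each rise to a double bond. The step drawn here, read from left to right, is a [2+2] cycloreversion of a cyclobutanone to a ketene and an alkene.

Start with the reactant, `O=[C:4]1[CH2:3][C@H:7](C(F)(F)F)[CH2:6]1`. It has a four-membered ring of carbon atoms: going round, C4, C3, C7 and C6, with C6 bonded back to C4. C4 is the carbonyl carbon, carrying the oxygen by a double bond and bearing no hydrogen. C3 and C6 are both methylene carbons, each joined to C4 on one side and to C7 on the other. As drawn, their connectivity is identical, and the labels are what keep them apart. C7 bears one hydrogen and the trifluoromethyl group, the one substituent on the ring.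

Now the cuts. C3-C7 and C6-C4 are opposite edges of the ring and share no atom, so the ring comes apart into two two-carbon pieces: C3 with C4, and C6 with C7. No pair of atoms that starts apart ends up bonded, no hydrogen changes its carbon, and no bond to fluorine is touched. The carbonyl oxygen stays on C4 throughout.

What is new on each side: the first piece is the ketene `[CH2:3]=[C:4]=O`, where C4 now has double bonds to both its oxygen and C3, and C3 is a methylene end. The second piece is the alkene `[CH2:6]=[CH:7]C(F)(F)F`, with a new double bond between C7 and C6. There C7 bears its hydrogen and the trifluoromethyl group, and C6 is a methylene end.

In this class one molecule passes through the saddle point; level, geometries and harmonic frequencies: B3LYP-D3(BJ)/def2-SVP, gas phase; both barriers count from the reactant at its lowest located minimum. The energy that vibrations keep at absolute zero, the zero-point energy, differs between starting point and saddle point: that difference is added. This reaction's barrier: 57.7 kcal/mol in electronic energy, 55.4 kcal/mol with zero-point energy; the correction is -2.3 kcal/mol. In the 44 reactions counted for this class the median correction is -2.2 kcal/mol, four in five from -2.6 kcal/mol to -2.0 kcal/mol. A margin of 0.4 kcal/mol around the electronic barrier less 2.2 kcal/mol took in at least four in five of these reactions: keep it for a further reaction. 57.7 kcal/mol less 2.2 kcal/mol leaves 55.5 kcal/mol; computed: 55.4 kcal/mol; the gap, 0.1 kcal/mol, lies inside the margin.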